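Which groups sit on or next to the reacting atoms of `FC(F)(F)[C:2]#[N+:9][S-:1].CC[C:7]#[C:5]C(=O)OC>>CC[c:7]1[c:2](C(F)(F)F)[n:9][s:1][c:5]1C(=O)OC`?

The step drawn here, read from left to right, is a 1,3-dipolar cycloaddition of a nitrile sulfide to an alkyne.

The nitrile sulfide on the left is built on the atoms C2, N9 and S1, with C2-N9 drawn as a triple bond. Its two reacting ends are C2, which carries the trifluoromethyl group, and S1, a terminal sulfur with the formal negative charge. The formal positive charge stands on N9, between them.

And the other molecule? It is an alkyne with a substituent at each end of C7-C5, also drawn as a triple bond. C7 carries an ethyl group, and C5 carries a methyl ester group, attached through the carbonyl carbon of the ester.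

What stands on the right? A single molecule with no formal charges: an isothiazole, a five-membered ring of three carbons, one nitrogen and one sulfur, with the ring atoms in the order C2, N9, S1, C5, C7.

Which bonds are new? Two bonds form, and each joins one reactant to the other. C2-C7 forms between the carbons that bear the trifluoromethyl and ethyl groups. S1-C5 forms between the sulfur and the carbon that bears the ester group.

And what is gone? No pair of bonded atoms comes apart. C2-N9 and C7-C5 are triple bonds on the left and ring bonds on the right; in a drawing of the ring with localised bonds, each is a double bond.

The two levels differ in how the energy is computed, not in the structures: the geometries are those of B3LYP-D3(BJ)/def2-SVP; by reaction energy is meant the difference between the separate, relaxed molecules of the two sides; the energies are electronic, in the gas phase.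

The reaction energy of this step is -94.4 kcal/mol at B3LYP-D3(BJ)/def2-SVP, -100.8 kcal/mol at ωB97M-V/def2-TZVP; that is a shift of -6.4 kcal/mol.

Within the class, over 396 counted steps, shifts run from -8.3 kcal/mol to -4.7 kcal/mol in eight cases of ten, with a median of -6.5 kcal/mol; among those counted, this step lies inside that span.

On a further step of the class, the estimate of the reaction energy at ωB97M-V/def2-TZVP is the value at B3LYP-D3(BJ)/def2-SVP less 6.5 kcal/mol, give or take 1.8 kcal/mol (how far that span reaches from its median); that margin is on the change of level alone.

On this step: -94.4 kcal/mol less 6.5 kcal/mol gives -100.9 kcal/mol; the calculation at ωB97M-V/def2-TZVP has -100.8 kcal/mol, a gap of 0.1 kcal/mol, inside the margin.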